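Which bonds change in the step `CC(C)(C)[C:1]1=[C:9](Cl)[CH2:7][O:5][C:2](=O)[CH2:3]1>>CC(C)(C)[C:1]([C:9](Cl)=[CH2:7])=[CH2:3].O=[C:2]=[O:5]`, and what does the calculation give for its barrier?

C3-C2 breaks and C7-O5 breaks, and no pair of atoms that stands apart in the reactant becomes bonded. As drawn, from left to right, this step is a retro-hetero-Diels-Alder loss of carbon dioxide from a 3,6-dihydro-2-pyranone to a diene. The reactant `CC(C)(C)[C:1]1=[C:9](Cl)[CH2:7][O:5][C:2](=O)[CH2:3]1` is a six-membered ring of C1, C9, C7, O5, C2 and C3, with its ring double bond between C1 and C9. C1 carries a tert-butyl group and is bonded to the methylene carbon C3. C9 carries the chlorine and is bonded to the methylene carbon C7. C2 and O5 belong to the ester group of the ring, with C2 as its carbonyl carbon and O5 as the oxygen bonded to C7. On the product side, C3-C1 rises to a double bond, C9-C7 rises to a double bond, and C1-C9 drops to a single bond. The diene `[CH2:7]=[C:9](Cl)[C:1](=[CH2:3])C(C)(C)C` ends in methylene groups at C3 and C7. O5-C2 rises to a double bond, and C2 leaves with its two oxygens as `O=C=O`.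

Every barrier here is an electronic energy at B3LYP-D3(BJ)/def2-SVP; every structure stays as optimised in the gas phase; a solvent model changes the energy alone; each barrier stands above the reactant at its lowest located minimum. This step has a barrier of 40.3 kcal/mol in the gas phase and one of 38.2 kcal/mol in a conductor-like polarizable continuum model of acetonitrile; that makes a shift of -2.1 kcal/mol. Looking at all 493 counted steps of this class, the barrier shifts by a median of -2.4 kcal/mol, in eight of ten steps by -4.2 kcal/mol to -0.8 kcal/mol; this step belongs to those counted and lies within that span. If a further step of this class is in question, its barrier in the gas phase less 2.4 kcal/mol stands for the one in the conductor-like model of acetonitrile; the margin that goes with the estimate is 1.8 kcal/mol (so far does the span reach from its median); that margin is on the change of medium alone; at 1.8 kcal/mol the margin is over half of the median's 2.4 kcal/mol: the rule says which way the barrier shifts rather than how far. On the present step 40.3 kcal/mol less 2.4 kcal/mol comes out at 37.9 kcal/mol; computed in the conductor-like model of acetonitrile, the barrier is 38.2 kcal/mol, a distance of 0.3 kcal/mol, inside the margin; with nothing taken off the gap would be 2.1 kcal/mol.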